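The bonds that have to be made and broken, named by their atom labels, can be read from this reaction: `CC(=O)N(C)[C@@]1(C)C[C@@H:8]2[CH:4]=[CH:1][C@H:6]1[C:3](=O)[O:2]2>>O=[C:3]=[O:2].CC(=O)N(C)[C@@]1(C)C[CH:8]=[CH:4][CH:1]=[CH:6]1`. The step drawn here, read from left to right, is a retro-Diels-Alder loss of carbon dioxide from the bicyclic adduct of a 2-pyrone and an alkene.

Two bonds break, C6-C3 and C8-O2, and the drawing joins no pair of atoms that start apart. Both bonds belong to the bridge of the reactant, a cyclic ester unit in which C3 carries a carbonyl oxygen and a single bond to O2. That bridge spans C6 and C8, opposite corners of a ring of six carbons. The ring runs from C6 through C1 and C4 to C8, then through a methylene carbon to a carbon bearing a methyl group and an amide nitrogen, and this carbon closes back onto C6. The nitrogen carries a methyl group and an acetyl group. All the substituents stand on that one ring carbon, next to C6, while C8 has the methylene carbon as its neighbour. C6 and C8 each bear one hydrogen, as do C1 and C4, which share the one carbon-carbon double bond of the reactant. C3 and O2 leave with the carbonyl oxygen as carbon dioxide, and O2-C3 rises to a double bond. In the ring, C1-C4 drops to a single bond, and C6-C1 and C4-C8 each rise to a double bond. C6 and C8, stereocentres in the reactant, are alkene carbons in the diene product.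

The barriers told here are electronic energies, all at B3LYP-D3(BJ)/def2-SVP; barriers are heights above the reactant at its lowest located minimum; a solvent model enters by single points alone, on the geometries optimised in the gas phase. This step has a barrier of 30.7 kcal/mol in the gas phase and one of 28.9 kcal/mol in a conductor-like polarizable continuum model of acetonitrile, and the shift is -1.8 kcal/mol. Taking the 400 counted steps of the class together, the same change of medium shifts the barrier by -1.8 kcal/mol in the median, and by -2.4 kcal/mol to -0.8 kcal/mol in eight of ten; this step is one of the counted; it lies within that span. With a further step of the class in view, the barrier in the gas phase less 1.8 kcal/mol serves as the estimate of the one in the conductor-like model of acetonitrile, the margin being 1.0 kcal/mol (so far does the span reach from its median); the margin tells how well the one medium's barrier can stand in for the other's, nothing on the continuum model's accuracy; at 1.0 kcal/mol the margin is over half of the median's 1.8 kcal/mol: the rule says which way the barrier shifts rather than how far. Put to this step, the rule gives 30.7 kcal/mol less 1.8 kcal/mol, or 28.9 kcal/mol: to the tenth the barrier computed in the conductor-like model of acetonitrile; the barrier in the gas phase, left as it is, lies 1.8 kcal/mol from the value computed in the conductor-like model of acetonitrile.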